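`Clc1ccc(/[CH:9]=[CH:5]/[CH2:3][B:1](Cl)Cl)cc1>>Clc1ccc([C@H:9]([B:1](Cl)Cl)[CH:5]=[CH2:3])cc1`

`N#CC/[CH:9]=[CH:5]/[CH2:3][B:1](Cl)Cl>>N#CC[C@H:9]([CH:5]=[CH2:3])[B:1](Cl)Cl`

The two reactions shown share their class: either one, taken from left to right as drawn, is a 1,3-borotropic shift of an allylboron compound.

Same in both reactions: a boron atom, B1, with two chlorines on it, and a chain of three carbons, C3, C5 and C9, with the varied group on C9. Left-hand side of each: B1 is bonded to the methylene end C3, the double bond runs between C5 and C9, and C9 carries a hydrogen and the varied group. Right-hand side of each: B1 is bonded to C9, now a stereocentre with B1, C5, a hydrogen and the varied group around it, and C3 is the methylene end of a terminal vinyl unit.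

Bonds: B1-C9 is new on the right-hand side and B1-C3 is lost. C3-C5 rises to a double bond and C5-C9 drops to a single bond.

The one change between the members is the group on C9: a 4-chlorophenyl group in the 4-chlorophenyl member, a cyanomethyl group in the cyanomethyl member. On both sides it stands directly on C9, an atom whose bonds change, and on the right-hand side that atom also holds B1. In the 4-chlorophenyl member a ring carbon is the attachment point, and the ring chlorine sits para to it. In the cyanomethyl member a methylene carbon is the attachment point, and the cyano group sits on that carbon.

Lower means further towards the negative; at 1.0 kcal/mol or less apart, two reaction energies are too close to call; the four numbers rest on the structures optimised at B3LYP-D3(BJ)/def2-SVP, on which the harmonic frequencies are computed at the same level; either member's reaction energy is a difference between the reactant and the product, each at its lowest located minimum: right-hand side less left-hand side; the reaction energies compared come from the single level B3LYP-D3(BJ)/def2-SVP, for the gas phase; free energy is meant at 298.15 K, with each molecule as an ideal gas at 1 atm.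

In electronic energy the 4-chlorophenyl member shows a reaction energy of 6.2 kcal/mol, the cyanomethyl member one of 1.7 kcal/mol: a difference of 4.5 kcal/mol, and the cyanomethyl member lies lower.

The 4-chlorophenyl member has a reaction energy of 6.3 kcal/mol in free energy, the cyanomethyl member one of 2.8 kcal/mol; the cyanomethyl member's reaction energy is the lower of the two, by 3.5 kcal/mol.

Run the cyanomethyl member's reaction forwards and the 4-chlorophenyl member's backwards, on paper: the energy of that exchange is the cyanomethyl member's reaction energy less the 4-chlorophenyl member's.

Between electronic energy and free energy the shifts in reaction energy are +0.1 kcal/mol for the 4-chlorophenyl member, +1.1 kcal/mol for the cyanomethyl member; that takes the difference from -4.5 kcal/mol to -3.5 kcal/mol: a change of 1.0 kcal/mol.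

In this class, where 128 pairs of 93 reactions are counted, one reaction energy shifts by 0.7 kcal/mol and a pair's difference by 1.3 kcal/mol (median sizes); in eight pairs out of ten the difference changes by 2.0 kcal/mol at most; a lower member is named in electronic energy in 103 pairs; in free energy that member stays lower in 96, gives way in none, and the call is too close in 7; the pairs counted for the class include this pair.

If a pair is a new one of this class, the difference in electronic energy serves as the estimate in free energy, to within 2.0 kcal/mol eight times out of ten; of the 103 ranked pairs the ranking survives in 96; here the difference is no steadier than a single reaction energy, whose median shift is 0.7 kcal/mol against 1.3 kcal/mol; whether the harmonic treatment is right in itself, these counts do not say.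

Carried over unchanged, this pair's difference would be off by 1.0 kcal/mol, within the 2.0 kcal/mol allowed; the cyanomethyl member stays the lower member, in electronic energy and in free energy.

How often such an estimate holds was counted on some computed cases of the class; for further cases it may hold less often.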